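Which bonds change when acetic acid meets the ethene that carries two amino groups on one carbon, and how high is the barrier?

The ring of atoms in which the bonds change belongs to the saddle point of this reaction: `C[C:5](=O)[OH:8].N[C:1](N)=[CH2:4]>>C[C:5](=O)[C:1](N)(N)[CH2:4][OH:8]`. In this step, as in every member of its class, a carbon-carbon bond forms, a carbon-oxygen bond forms, a carbon-oxygen bond breaks and a carbon-carbon double bond becomes a single bond; the members are steps that start from two molecules, all from a public data set and recomputed here. The sorting looks at the changing bonds and at which of them share an atom, at nothing beyond in the molecules; the members hold up to 10 non-hydrogen atoms.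

Take the partners one at a time. Acetic acid, `C[C:5](=O)[OH:8]`, has its carboxyl carbon C5 bonded to a methyl group, to a carbonyl oxygen and to the hydroxyl oxygen O8, which bears the acid's hydrogen. In the alkene, `[CH2:4]=[C:1](N)N`, C1 carries two amino groups and is double-bonded to C4, a methylene end with two hydrogens. At the saddle point C5, O8, C4 and C1 make up the ring of four atoms. C5-C1 forms, joining the carboxyl carbon to the carbon with the amino groups. O8-C4 is a new bond too, and it puts the hydroxyl oxygen on the methylene end. C5-O8 breaks, parting that oxygen from the carboxyl carbon, and C1-C4 drops to a single bond. The product is the ketone `C[C:5](=O)[C:1](N)(N)[CH2:4][OH:8]`. In it, C5 is the ketone carbon, newly bonded to C1, and C4 now bears the hydroxyl group through O8.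

The two barriers are taken from the separated molecules; one level serves throughout, B3LYP-D3(BJ)/def2-SVP, for geometries and harmonic frequencies too; free energies are for ideal gases at 1 atm each, 298.15 K; in this class two molecules meet at the saddle point. A free energy of activation holds more than the electronic barrier: the changes in zero-point energy and thermal enthalpy, and the entropy change times minus the temperature. This step's barrier: 66.2 kcal/mol in electronic energy, 79.3 kcal/mol in free energy; the correction is +13.1 kcal/mol. +13.5 kcal/mol is the entropy term by itself: where two molecules moved and turned freely, one unit does so at the saddle point, and the rest has become vibration. Counted over 170 of the class's steps, the correction has a median of +12.6 kcal/mol; the middle four fifths reach from +9.8 kcal/mol to +14.2 kcal/mol; the step told here lies inside that range. With only the electronic barrier of a further step in hand: add 12.6 kcal/mol, keep 2.8 kcal/mol as margin; at least four of five counted steps lay inside. Checked on this step itself: 78.8 kcal/mol from the rule, 79.3 kcal/mol from the calculation, a distance of 0.5 kcal/mol, inside the margin.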